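The forecaster thought at once of the four-membered ring. The step runs `C1CC1[C@H:4]1[N:8]=[CH:9][CH2:1]1>>C1CC1/[CH:4]=[N:8]\[CH:9]=[CH2:1]`. As drawn, from left to right, this step is a four-electron ring opening of a 1-azetine. The ring holds C4, N8, C9 and C1, with a cyclopropyl group and one hydrogen on C4, a double bond between N8 and C9, and C1 as the ring methylene. Read from left to right, C1-C4 breaks. N8-C4 rises to a double bond, and C1-C9 rises to a double bond. C9-N8 drops to a single bond. The open chain on the right has C4 doubly bonded to N8, N8 singly bonded to C9 and C9 doubly bonded to C1, with the cyclopropyl group still on C4. C1 keeps its two hydrogens and C9 its one, so no hydrogen moves.

The forecaster reasoned that opening the small ring and gaining a conjugated chain should lower the barrier compared with a simple acyclic bond cleavage. It expected a concerted rearrangement to need a long stretch of a strong carbon-carbon bond before the new pi bonds could compensate. The forecaster thought that the cyclopropyl group could donate electron density through its bent bonds into the developing p orbital at C4. The forecaster assumed that nitrogen in the ring would also lower the barrier relative to the all-carbon analogue. From these arguments the forecaster inferred a single value for the barrier. The forecaster pictured C1-C4 at the saddle point as stretched well beyond a normal single bond and short of full separation. From that picture it reasoned its way to one value for the distance. The forecaster expected the step to release energy on reaching a planar conjugated chain. It reasoned that considerable geometric reorganization would still be needed. The saddle point should therefore sit roughly midway along the path.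

Now the energies. Energies are given in electronic energy at PBE0-D3(BJ)/def2-SVP//B3LYP-D3(BJ)/def2-SVP in the gas phase, unless something else is named, and a barrier is counted from the reactant at its lowest located minimum. The calculation gives a -3.3 kcal/mol reaction energy in electronic energy between the separate, relaxed molecules of the two sides at PBE0-D3(BJ)/def2-SVP//B3LYP-D3(BJ)/def2-SVP in the gas phase. The opening has to clear a barrier in electronic energy above the reactant at its lowest located minimum at PBE0-D3(BJ)/def2-SVP//B3LYP-D3(BJ)/def2-SVP in the gas phase that comes to 40.3 kcal/mol. The blind forecast of 29.0 kcal/mol for the barrier in electronic energy above the reactant at its lowest located minimum at PBE0-D3(BJ)/def2-SVP//B3LYP-D3(BJ)/def2-SVP in the gas phase came out 11.3 kcal/mol too low. The path runs in one stage.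

Next comes the breaking bond. The optimised structures show a C1-C4 distance of 1.56 Å at the reactant end of the path, then a C1-C4 distance of 2.15 Å at the transition state. The forecast of 2.15 Å for C1-C4 came out exactly right, which counts as a hit.

The electron distribution and the bonds come next. The bond orders are of Wiberg's kind, in the IAO basis and the charges are IAO charges, at B3LYP-D3(BJ)/def2-SVP. The calculation sets C1 with a charge of -0.29 e at the reactant end of the path beside C1 with a charge of -0.37 e at the transition state. At the other end of the bond stands C4 with a charge of 0.02 e at the reactant end of the path, next to C4 with a charge of 0.07 e at the transition state. The breaking bond shows a C1-C4 bond order of 0.55, and C1-C4 has covered 46% of the way to its product bond order. Alongside it the computed structure has a C1-C9 bond order of 1.34, an N8-C4 bond order of 1.31 and a C9-N8 bond order of 1.60. That brings up the position of the saddle point on the path. The blind forecast that the transition state would be central holds: the saddle point is central.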